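On seeing `[CH:4]#[N+:3][S-:5].N#CCOC(=O)[CH:9]=[CH2:2]>>N#CCOC(=O)[C@@H:9]1[S:5][N:3]=[CH:4][CH2:2]1`, the forecaster thought of a reactive dipole meeting an electron-poor alkene. The step drawn here, read from left to right, is a 1,3-dipolar cycloaddition of a nitrile sulfide to an alkene. Partner A is `[CH:4]#[N+:3][S-:5]`, which bears N3, C4 and S5, and partner B is `[CH2:2]=[CH:9]C(=O)OCC#N`, which bears C2 and C9. What has to be known first is which atoms change their bonding. The drawn structures answer that much: C4-C2 forms, S5-C9 forms, C2-C9 drops to a single bond, and C4-N3 ends as a double bond, while N3 stays between C4 and S5 in the new ring. C2 is the methylene end of the alkene, and C9 bears the ester group.

What could a reader of the structures say about the two distances at the saddle point, with nothing else to go on? The forecaster reasoned that C4 would pair with C2, the alkene carbon of largest unoccupied-orbital coefficient. It argued that the ester group on C9 would spread the partial charge developing there. It expected the sulfur-carbon distance to be the longer one, given the large size of sulfur.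

How high should the climb be? The forecaster judged the electronic barrier low, and it reasoned that freezing the translations and rotations of two fragments into one would add to that in free energy. And what should the transition state look like? The forecaster pictured both forming bonds still distant from their final lengths and the ring only partly organised, and it concluded that the transition state would be early.

Each of these points can now be tested. Does one saddle point connect the two ends of the path? In the calculation the path runs in one stage, and the saddle point has a single imaginary frequency of 328i cm-1. The transition state is s-cis, with the oxygen of the non-reacting carbonyl group on the same side of its bond to C9 as the double bond C2-C9. What moves in the imaginary mode? C4-C2 makes up 88% of the stretching of the two forming bonds in the imaginary mode, and S5-C9 makes up 12% of the stretching of the two forming bonds in the imaginary mode.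

The distances come next, one contact at a time. The optimised structures have C4-C2 at 1.51 Å at the product end of the path and C4-C2 at 2.23 Å at the transition state. The forecast of 2.20 Å for C4-C2 is 0.03 Å shorter than the calculated value and counts as a hit. What of the contact to sulfur? Here the same structures hold S5-C9 at 1.88 Å at the product end of the path and S5-C9 at 2.89 Å at the transition state. The forecast of 2.60 Å for S5-C9 is 0.29 Å shorter than the calculated value.

Bonding is a separate question from distance, and it needs its own measure. Charges are IAO charges and bond orders are Wiberg bond orders in the IAO basis, at B3LYP-D3(BJ)/def2-SVP. The bond order of C4-C2 at the transition state, 0.28, is larger than that of S5-C9, 0.18. The bonds already present in the partners also need checking, and the saddle point has a C4-N3 bond order of 2.24 at the transition state and a C2-C9 bond order of 1.64. How much of the whole change do the new contacts represent? C4-C2 has made 28% of its change in bond order, and S5-C9 has made 20% of its change in bond order. The calculation assigns a synchronicity of 0.83 at the transition state. The two forming bonds have made 24% of their change in bond order on average at the transition state. The blind forecast that the transition state would be early holds: the transition state is early.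

Energies remain, and their terms must be fixed before any is quoted: the level is PBE0-D3(BJ)/def2-TZVP//B3LYP-D3(BJ)/def2-SVP in the gas phase and the energies are given in free energy (low modes after Grimme, 1 M), unless something else is named; a barrier is counted from the complex of the two partners. What does reaching this geometry cost each partner? The electronic distortion energy of partner B at B3LYP-D3(BJ)/def2-SVP in the gas phase, 3.1 kcal/mol, is smaller than that of partner A, 9.9 kcal/mol. The distorted partners then meet with an electronic interaction energy of -13.6 kcal/mol between the two distorted partners at the transition state at B3LYP-D3(BJ)/def2-SVP in the gas phase. Which pair of orbitals stands nearer in energy? The gap from the HOMO of partner A to the LUMO of partner B at B3LYP-D3(BJ)/def2-SVP, 4.3 eV, is smaller than the gap from the HOMO of partner B to the LUMO of partner A at B3LYP-D3(BJ)/def2-SVP, 7.6 eV. Does charge cross between the partners at the saddle point? Partner A has given up 0.09 e of charge at the transition state, and partner B has taken up 0.09 e of charge at the transition state. How much energy does the whole step release? The computed path ends with a reaction energy in free energy (low modes after Grimme, 1 M) between the minima at the two ends of the path at PBE0-D3(BJ)/def2-TZVP//B3LYP-D3(BJ)/def2-SVP in the gas phase that comes to -42.8 kcal/mol. One question is still open: how high is the barrier? The barrier in free energy (low modes after Grimme, 1 M) above the complex of the two partners in the gas phase, always with the saddle point and the minima on both sides as optimised at B3LYP-D3(BJ)/def2-SVP, comes to 9.0 kcal/mol at B3LYP-D3(BJ)/def2-SVP, 12.9 kcal/mol at ωB97M-V/def2-TZVP, 13.0 kcal/mol at ωB97X-D/6-311+G(d,p), 13.2 kcal/mol at ωB97X-D/def2-TZVP and 8.0 kcal/mol at PBE0-D3(BJ)/def2-TZVP. The blind forecast of 16.0 kcal/mol for the barrier in free energy (low modes after Grimme, 1 M) above the complex of the two partners at PBE0-D3(BJ)/def2-TZVP//B3LYP-D3(BJ)/def2-SVP in the gas phase lies 8.0 kcal/mol over the calculated value.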